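`C/[CH:7]=[CH:8]/[CH:4]=[CH:3]/CO.CCOC(=O)[C:6]#[CH:1]`

Take the ring of six reacting atoms at the saddle point: C7, C8, C4, C3, C6 and C1, in that order around the ring. Here is the reaction as drawn, with those labels on the atoms: `C/[CH:7]=[CH:8]/[CH:4]=[CH:3]/CO.CCOC(=O)[C:6]#[CH:1]>>CCOC(=O)[C:6]1=[CH:1][C@@H:7](C)[CH:8]=[CH:4][C@H:3]1CO`. Read it with me. What joins what? On the left you have an open chain in which C7 is double-bonded to C8, C8 is singly bonded to C4, and C4 is double-bonded to C3. C7 carries a methyl group and C3 a hydroxymethyl group. Beside the chain stands the alkyne, with C6 and C1 triply bonded and the ethyl ester group on C6. Which bonds must form? Two: C7-C1 and C3-C6, the new bonds that close a six-membered ring in the product. What else can you read off the drawing? C8-C4 rises to a double bond. C7-C8 drops to a single bond, and so does C4-C3. C1-C6 is drawn double in the product.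

The step drawn here, read from left to right, is a Diels-Alder reaction with an alkyne as the dienophile. Turning an acyl group about its bond to the alkyne carbon can give more than one saddle point, and only one of them is given here, so its barrier is not shown to be the lowest; in a check of twelve reactions of ester and ketone alkynes (b3lyp-d3bj with def2-svp, three starts each, one group turned) two or three were found, the next about as high as the lowest on ten.

What is open? How high is the barrier at this saddle point? How much energy separates the two sides? And how far do those numbers differ from one level to the next?

Start with where the geometries come from: the saddle point and the minima on both sides were optimised at B3LYP-D3(BJ)/def2-SVP, and every other level you meet here is a single point on those geometries. The level is B3LYP-D3(BJ)/def2-SVP in the gas phase, the energies are given in electronic energy and a barrier is counted from the separated molecules, unless something else is named. How high, then? The step has a 6.2 kcal/mol barrier above the separated molecules, in electronic energy at B3LYP-D3(BJ)/def2-SVP in the gas phase. And the two sides? The calculation gives a reaction energy of -72.6 kcal/mol between the separate, relaxed molecules of the two sides, in electronic energy at B3LYP-D3(BJ)/def2-SVP in the gas phase.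

Now keep the geometries and change the basis set. This single point brings a 5.6 kcal/mol barrier above the separated molecules, in electronic energy at B3LYP-D3(BJ)/6-31G(d)//B3LYP-D3(BJ)/def2-SVP in the gas phase. For the two sides you read a reaction energy of -72.6 kcal/mol between the separate, relaxed molecules of the two sides, in electronic energy at B3LYP-D3(BJ)/6-31G(d)//B3LYP-D3(BJ)/def2-SVP in the gas phase. And the shift? Going from B3LYP-D3(BJ)/def2-SVP to B3LYP-D3(BJ)/6-31G(d)//B3LYP-D3(BJ)/def2-SVP, in electronic energy in the gas phase, moves the barrier, counted from the separated molecules, by 0.6 kcal/mol: the two values count as about the same.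

What does the next single point bring? The saddle point carries a 16.6 kcal/mol barrier above the separated molecules, in electronic energy at B3LYP/6-31G(d)//B3LYP-D3(BJ)/def2-SVP in the gas phase. The two sides stand at a reaction energy of -62.6 kcal/mol between the separate, relaxed molecules of the two sides, in electronic energy at B3LYP/6-31G(d)//B3LYP-D3(BJ)/def2-SVP in the gas phase. What is the shift here? Going from B3LYP-D3(BJ)/def2-SVP to B3LYP/6-31G(d)//B3LYP-D3(BJ)/def2-SVP, in electronic energy in the gas phase, raises the barrier, counted from the separated molecules, by 10.4 kcal/mol.

Another name comes next. You now read an 8.6 kcal/mol barrier above the separated molecules, in electronic energy at PBE0-D3(BJ)/def2-TZVP//B3LYP-D3(BJ)/def2-SVP in the gas phase. The step as a whole comes out with a reaction energy of -74.3 kcal/mol between the separate, relaxed molecules of the two sides, in electronic energy at PBE0-D3(BJ)/def2-TZVP//B3LYP-D3(BJ)/def2-SVP in the gas phase. The shift? Going from B3LYP-D3(BJ)/def2-SVP to PBE0-D3(BJ)/def2-TZVP//B3LYP-D3(BJ)/def2-SVP, in electronic energy in the gas phase, raises the barrier, counted from the separated molecules, by 2.4 kcal/mol.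

Two levels remain, and they share one name and differ in basis set. The saddle point has an 11.1 kcal/mol barrier above the separated molecules, in electronic energy at ωB97X-D/def2-SVP//B3LYP-D3(BJ)/def2-SVP in the gas phase. The step as a whole has a reaction energy of -78.1 kcal/mol between the separate, relaxed molecules of the two sides, in electronic energy at ωB97X-D/def2-SVP//B3LYP-D3(BJ)/def2-SVP in the gas phase. And the shift? Going from B3LYP-D3(BJ)/def2-SVP to ωB97X-D/def2-SVP//B3LYP-D3(BJ)/def2-SVP, in electronic energy in the gas phase, raises the barrier, counted from the separated molecules, by 4.9 kcal/mol.

One remains. Here you find a 15.3 kcal/mol barrier above the separated molecules, in electronic energy at ωB97X-D/def2-TZVP//B3LYP-D3(BJ)/def2-SVP in the gas phase. Beside it stands a reaction energy of -69.2 kcal/mol between the separate, relaxed molecules of the two sides, in electronic energy at ωB97X-D/def2-TZVP//B3LYP-D3(BJ)/def2-SVP in the gas phase. What is the final shift? Going from B3LYP-D3(BJ)/def2-SVP to ωB97X-D/def2-TZVP//B3LYP-D3(BJ)/def2-SVP, in electronic energy in the gas phase, raises the barrier, counted from the separated molecules, by 9.1 kcal/mol.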